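Seeing two double bonds set to close a ring of four atoms, the forecaster thought of a ring closure that is electronically disfavoured. It reasoned that such a closure would pass through one transition state with the two new bonds unequally developed, and that the barrier should be high.

The structures themselves are quickly read. In the labelling used throughout, partner A is `[CH2:9]=[C:1](C)N`, which bears C1 and C9, and partner B is `[H]/[N:7]=[CH:6]\C`, which bears C6 and N7. C1 carries an amino group and a methyl group, C9 is a terminal methylene carbon, C6 carries a methyl group and a hydrogen, and N7 carries a hydrogen. In the product `C[CH:6]1[CH2:9][C:1](C)(N)[NH:7]1`, C9-C6 is a new bond and C1-N7 is a new bond, and the ring so made holds three carbons and one nitrogen.

The forecaster reasoned that the amino group on C1 would push electron density onto C9, and that C9 should therefore be the nucleophilic end of its molecule. It thought that C6 should be the electrophilic end of the carbon-nitrogen double bond, since nitrogen would draw density toward itself. From this pairing the forecaster expected C9 to attack C6, with N7 expected to close onto C1 once the amino group had made that carbon iminium-like. The forecaster accordingly guessed a compact C9-C6 contact at the transition state, and it guessed a much more stretched C1-N7 contact. It argued that the barrier should also pay for charge separation without a surrounding medium and for the twisting of both pi systems. With one bond thought to be developed and the other thought to be undeveloped, the forecaster judged that the transition state would be central overall.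

Geometry comes first among the computed results. The reacting atoms C1, C9, C6 and N7 form a ring of four atoms at the saddle point, and the optimised structure there has C9-C6 measuring 1.88 Å at the transition state. On this distance, the forecast of 1.98 Å for C9-C6 is 0.10 Å longer than the calculated value and counts as a hit. Across the ring, the calculation finds C1-N7 measuring 2.33 Å. The forecast of 2.55 Å for C1-N7 is 0.22 Å longer than the calculated value.

How high the saddle point lies needs a convention: unless something else is named, an energy here is an electronic energy at ωB97M-V/def2-TZVP on geometries from B3LYP-D3(BJ)/def2-SVP in the gas phase, and a barrier is counted from the separated molecules. At the level of the geometry itself the climb comes out as a barrier of 43.9 kcal/mol in electronic energy above the separated molecules at B3LYP-D3(BJ)/def2-SVP in the gas phase. The single-point treatment yields a barrier of 45.4 kcal/mol in electronic energy above the separated molecules at ωB97M-V/def2-TZVP//B3LYP-D3(BJ)/def2-SVP in the gas phase. Against that figure, the blind forecast of 32.0 kcal/mol for the barrier in electronic energy above the separated molecules at ωB97M-V/def2-TZVP//B3LYP-D3(BJ)/def2-SVP in the gas phase lies 13.4 kcal/mol under the calculated value.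

The remaining question is where along the path the saddle point stands, and for it the bond orders are of Wiberg's kind, in the IAO basis and the charges are IAO charges, at B3LYP-D3(BJ)/def2-SVP. By this count C9-C6 has made 56% of its change in bond order at the transition state, whereas C1-N7 has made 17% of its change in bond order. In the calculation, the two forming bonds have made 36% of their change in bond order on average. As to the position, the blind forecast that the transition state would be central does not hold: the transition state is early.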